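`CC[N+:2](=[CH2:4])[O-:7].C[C:8]([N+](=O)[O-])=[CH2:9]>>CC[N:2]1[CH2:4][CH2:9][C@@:8](C)([N+](=O)[O-])[O:7]1`

`C=CC[N+:2](=[CH2:4])[O-:7].C[C:8]([N+](=O)[O-])=[CH2:9]>>C=CC[N:2]1[CH2:4][CH2:9][C@:8](C)([N+](=O)[O-])[O:7]1`

One class holds both reactions shown: taken from left to right as drawn, either one is a 1,3-dipolar cycloaddition of a nitrone to an alkene.

In the ethyl member and the allyl member alike, the left-hand side holds the same alkene: C8 carries a methyl group and a nitro group, and C9 is the methylene end of its double bond to C8. Beside the alkene stands the nitrone. Its N2 carries a positive charge, has a double bond to the methylene carbon C4 and a single bond to O7, and O7 carries a negative charge. The right-hand side of each reaction is one molecule, a five-membered ring of N2, C4, C9, C8 and O7. Two new bonds appear in that ring: C4-C9 forms, and O7-C8 forms. No atoms part company, but two double bonds are gone: C4-N2 drops to a single bond, and C9-C8 drops to a single bond. N2 and O7 carry no charge on the right-hand side.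

The one changed group is the group on N2: ethyl in the ethyl member, allyl in the allyl member. On both sides it is bonded directly to N2, an atom whose bonds change, as the nitrone nitrogen on the left and as the ring nitrogen on the right. In the allyl group, one methylene carbon separates N2 from the carbon-carbon double bond.

Only the medium changes; the reaction energies stay electronic and at B3LYP-D3(BJ)/def2-SVP; the four numbers rest on the structures optimised in the gas phase; one definition serves both members: right-hand side less left-hand side, taken between the separate, relaxed molecules of the two sides; which member has the lower, that is the more negative, reaction energy is said only for differences above 1.0 kcal/mol.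

In the gas phase the reaction energy of the ethyl member is -36.0 kcal/mol and that of the allyl member -37.4 kcal/mol; the difference comes to 1.4 kcal/mol, and the lower value belongs to the allyl member.

The ethyl member has a reaction energy of -33.8 kcal/mol in a conductor-like polarizable continuum model of toluene, the allyl member one of -35.1 kcal/mol: the allyl member is lower in reaction energy by 1.3 kcal/mol.

The difference, the allyl member's reaction energy less the ethyl member's, is itself a reaction energy: that of a formal exchange, the allyl member's reaction run forwards and the ethyl member's run backwards.

From the gas phase to the conductor-like model of toluene, +2.2 kcal/mol is the shift of the ethyl member's reaction energy and +2.3 kcal/mol that of the allyl member's: the difference goes from -1.4 kcal/mol to -1.3 kcal/mol, a change of 0.1 kcal/mol.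

The count for this class covers 286 pairs built from 353 reactions: by size, reaction energies shift by 2.1 kcal/mol in the median and differences change by 0.4 kcal/mol; eight in ten differences change by no more than 0.7 kcal/mol; 195 pairs can be ranked in the gas phase, and in the conductor-like model of toluene the ranking is unchanged in 176, reversed in none and lost, as too close, in 19; this pair was itself counted.

In the case of one more pair from this class, take the difference in the conductor-like model of toluene to be its value in the gas phase: within 0.7 kcal/mol of that value eight times out of ten; of the 195 ranked pairs the ranking survives in 176; for a single reaction energy the median shift is 2.1 kcal/mol, two times the difference's 0.4 kcal/mol or more; the counts compare one setting with the other and give no verdict on the continuum model.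

Carried over unchanged, this pair's difference would be off by 0.1 kcal/mol, within the 0.7 kcal/mol allowed; the allyl member stays the lower member, in the gas phase and in the conductor-like model of toluene.

How often such an estimate holds was counted on some computed cases of the class; for further cases it may hold less often.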